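On seeing the structures, the forecaster thought of what was missing: no catalyst or acid would activate the oxygen. The step in question is `CCC[C:1]([CH:5]=[CH2:2])=[CH2:8].FC[CH:7]=[O:6]>>CCC[C:1]1=[CH:5][CH2:2][C@H:7](CF)[O:6][CH2:8]1`. As drawn, from left to right, this step is a hetero-Diels-Alder reaction of a diene with a heterodienophile. Partner A is `[CH2:2]=[CH:5][C:1](=[CH2:8])CCC`, which bears C1, C2, C5 and C8, and partner B is `[O:6]=[CH:7]CF`, which bears O6 and C7.

Reading the drawing, C2 ends up joined to the carbonyl carbon C7, and C8 ends up joined to the carbonyl oxygen O6. Two bonds form, C2-C7 and C8-O6, and a six-membered ring closes. Within that ring, C5-C1 rises to a double bond, while C2-C5 and C1-C8 drop to single bonds. The carbonyl bond C7-O6 drops to a single bond as well. The propyl group stays on C1, and the fluoromethyl group stays on C7.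

The forecaster reasoned that an unactivated carbonyl would be a reluctant partner. It reasoned that the fluoromethyl group on C7 would lower the empty orbital of the carbonyl, and that the propyl group on C1 would raise the filled orbital of partner A. The forecaster thought that the joining of two molecules into one would add an entropy cost in the gas phase, and that this cost would come on top of the enthalpic barrier. The forecaster concluded that these terms would fix a figure for the free-energy barrier.

The forecaster expected a markedly uneven geometry, with the bond at the electrophilic carbon C7 well developed and the bond at oxygen trailing. It argued that oxygen would commit to its new bond as the later event, and that C8 would engage once charge had begun to build. The forecaster reasoned that the exo arrangement should let the partners approach freely, and that both forming distances should sit close to typical values. The carbon-oxygen distance should be the greater of the two. The forecaster pictured one bond ahead of the other and a strongly exergonic product, and it concluded that the transition state would be central.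

From here on the account belongs to the calculation, taken in the order in which the questions arise. On the character of the path, the path runs in one stage. The saddle point linking the two ends carries a single imaginary frequency of 538i cm-1, and there the reacting atoms form a ring of six atoms, in the exo arrangement.

Energies enter next. The setting, unless another is named: free energy (harmonic, 1 atm), ωB97M-V/def2-TZVP//B3LYP-D3(BJ)/def2-SVP, the gas phase, with a barrier measured from the separated molecules. For the step as a whole, the calculation places a -11.9 kcal/mol reaction energy between the separate, relaxed molecules of the two sides, in free energy (harmonic, 1 atm) at ωB97M-V/def2-TZVP//B3LYP-D3(BJ)/def2-SVP in the gas phase.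

The frontier orbitals of the two partners offer a starting point for the climb, with the HOMO of partner A at -6.4 eV at B3LYP-D3(BJ)/def2-SVP and the LUMO of partner B at -1.3 eV at B3LYP-D3(BJ)/def2-SVP. The gap from the HOMO of partner A to the LUMO of partner B at B3LYP-D3(BJ)/def2-SVP, 5.0 eV, is smaller than the gap from the HOMO of partner B to the LUMO of partner A at B3LYP-D3(BJ)/def2-SVP, 6.7 eV.

Bringing the partners into their saddle-point shapes has a price. The electronic distortion energy of partner A at B3LYP-D3(BJ)/def2-SVP in the gas phase, 24.5 kcal/mol, is larger than that of partner B, 15.1 kcal/mol. On the same footing, the 24.5 kcal/mol of electronic energy to distort partner A, the 15.1 kcal/mol of electronic energy to distort partner B and the electronic interaction energy of -23.8 kcal/mol between them add up to the barrier of 15.8 kcal/mol in electronic energy above the separated molecules at B3LYP-D3(BJ)/def2-SVP in the gas phase.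

Two continuum treatments serve as a check on the medium. In one of them, the barrier, counted from the separated molecules, rises by 1.3 kcal/mol on the way from the gas phase into a conductor-like polarizable continuum model of acetonitrile, at B3LYP-D3(BJ)/def2-SVP, in electronic energy. In another, the barrier, counted from the separated molecules, moves by 0.5 kcal/mol on the way from the gas phase into the SMD (solvation model based on density) continuum model of toluene, at B3LYP-D3(BJ)/def2-SVP, in electronic energy: the two values count as about the same.

Now the free-energy barrier. The barrier in free energy (harmonic, 1 atm) above the separated molecules in the gas phase, always with the saddle point and the minima on both sides as optimised at B3LYP-D3(BJ)/def2-SVP, comes to 31.9 kcal/mol at B3LYP-D3(BJ)/def2-SVP, 37.0 kcal/mol at B3LYP-D3(BJ)/def2-TZVP, 34.6 kcal/mol at M06-2X/6-31G(d), 35.9 kcal/mol at ωB97X-D/def2-SVP and 39.3 kcal/mol at ωB97M-V/def2-TZVP. The blind forecast of 28.0 kcal/mol for the barrier in free energy (harmonic, 1 atm) above the separated molecules at ωB97M-V/def2-TZVP//B3LYP-D3(BJ)/def2-SVP in the gas phase lies 11.3 kcal/mol under the calculated value.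

The geometry of the saddle point can be taken one forming bond at a time. For the carbon-carbon contact, the optimised structure has C2-C7 at 2.02 Å at the transition state. The forecast of 2.05 Å for C2-C7 is 0.03 Å longer than the calculated value and counts as a hit. For the carbon-oxygen contact, the same structure has C8-O6 at 2.10 Å. The forecast of 2.45 Å for C8-O6 is 0.35 Å longer than the calculated value. Against these stand the finished bonds, with C2-C7 at 1.53 Å at the product end of the path and C8-O6 at 1.42 Å.

The look of the transition state is the remaining question. Charges are IAO charges and bond orders are Wiberg bond orders in the IAO basis, at B3LYP-D3(BJ)/def2-SVP. The two new contacts show a C2-C7 bond order of 0.48 at the transition state and a C8-O6 bond order of 0.32. The bonds inherited from the reactants show a C2-C5 bond order of 1.42, a C1-C8 bond order of 1.48 and a C7-O6 bond order of 1.43. The saddle point also shows a C5-C1 bond order of 1.38. C2-C7 has covered 48% of the way to its product bond order, and C8-O6 has covered 34% of the way to its product bond order. The two forming bonds have made 41% of their change in bond order on average. The motion across the saddle point divides as well: C2-C7 makes up 68% of the stretching of the two forming bonds in the imaginary mode, and C8-O6 makes up 32% of the stretching of the two forming bonds in the imaginary mode. The blind forecast that the transition state would be central holds: this is a central transition state.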